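`C/[C:8](N)=[CH:5]/[C:6](O)=[C:9](\C)N`

The bonds at issue, C9-C8, C6-C9, C6-C5 and C8-C5, are read from the reaction as drawn: `C/[C:8](N)=[CH:5]/[C:6](O)=[C:9](\C)N>>C[C:8]1(N)[CH:5]=[C:6](O)[C:9]1(C)N`. The class of this step gathers steps that start from one molecule, drawn from a public data set and recomputed alike, in each of which, as here, a carbon-carbon bond forms, a carbon-carbon single bond becomes a double bond and two carbon-carbon double bonds become single bonds. In the steps of one class the same bonds change and the same ones share an atom; the members have at most 10 non-hydrogen atoms. The reactant is a neutral open-chain diene that holds no ring, and its four chain carbons run in the sequence C8, C5, C6, C9. Its two double bonds are C8-C5 and C6-C9, and the single bond C6-C5 joins them. C8 carries a methyl group and an amino group, C5 carries one hydrogen, C6 carries a hydroxyl group, and C9 carries a methyl group and an amino group. The chain ends C8 and C9 are the two atoms that have to meet. C9-C8 forms as the one new bond of the step, and no bond breaks. C8-C5 drops to a single bond, C6-C9 drops to a single bond, and C6-C5 rises to a double bond. At the saddle point the reacting atoms form a ring of four atoms. The product is a cyclobutene, a four-membered carbon ring: its double bond joins C5 and C6, which keep the hydrogen and the hydroxyl group, and C8 and C9 are now saturated ring carbons, each bearing a methyl group and an amino group. Barriers from the minimum at the reactant end of the path, in electronic energy, in the gas phase, on geometries optimised at B3LYP-D3(BJ)/def2-SVP. This step's barrier is 48.5 kcal/mol at B3LYP-D3(BJ)/def2-SVP and 48.9 kcal/mol at ωB97M-V/def2-TZVP: it moves by +0.4 kcal/mol. Over 388 steps of the class, computed alike, that change has a median of +1.2 kcal/mol; its middle eight tenths run from -0.1 kcal/mol to +2.5 kcal/mol: this step lies inside that span. The class's median move, +1.2 kcal/mol, is smaller than the allowance, so it is the allowance that counts; what carries over to a next step computed alike is the barrier at B3LYP-D3(BJ)/def2-SVP plus the class's median, with an allowance of 1.3 kcal/mol, as an estimate of the barrier at ωB97M-V/def2-TZVP: the sum lay that near in eight of ten or more of the steps counted. Taken as it is, this step's barrier at B3LYP-D3(BJ)/def2-SVP misses the one at ωB97M-V/def2-TZVP by 0.4 kcal/mol; the class's median added gives a sum of 49.7 kcal/mol, 0.8 kcal/mol away: within the allowance; for this one step adding the median widens the miss. This step is one of the 388 steps counted.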